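In `CCC(=O)/[CH:5]=[CH:7]/[O:4][CH2:3][C:1]#[CH:2]>>CCC(=O)[C@@H:5]([CH:2]=[C:1]=[CH2:3])[CH:7]=[O:4]`, C5 carries a propanoyl group and is double-bonded to C7. C7 carries the ether oxygen O4, and O4 is joined to the methylene carbon C3, which in turn carries the alkyne C1-C2. The step drawn here, read from left to right, is a propargyl Claisen-type [3,3]-sigmatropic rearrangement to an allene. Read off the structures, C5-C2 forms and O4-C3 breaks in the same step. C7-O4 rises to a double bond, C3-C1 rises to a double bond, C1-C2 drops from a triple to a double bond, and C5-C7 drops to a single bond. In the product, C1 is the central carbon of the allene, with C2 and C3 at its ends. At the transition state the reacting atoms form a ring of six atoms, and the shape is s-cis: the oxygen of the carbonyl group on C5 lies on the same side of its bond to C5 as the double bond C5-C7.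

The forecaster reasoned that the ketone would draw electron density from C5 and lower the barrier. It thought the alkyne would have to bend toward an allene geometry, which would raise the barrier. For the reaction energy, the forecaster judged that the new aldehyde carbonyl would be a strong gain. It argued that the allene would give part of this back, and that the reactant would lose the conjugation of the ether oxygen with the enone. It concluded that the step should run downhill on balance.

The height of this saddle point can be quoted as several numbers, each correct for its own convention. What follows is electronic energy at ωB97M-V/def2-TZVP on geometries from B3LYP-D3(BJ)/def2-SVP in the gas phase wherever nothing else is named, with each barrier counted from the reactant at its lowest located minimum. On that convention the calculation arrives at a 34.9 kcal/mol barrier in electronic energy above the reactant at its lowest located minimum at ωB97M-V/def2-TZVP//B3LYP-D3(BJ)/def2-SVP in the gas phase. The blind forecast of 29.0 kcal/mol for the barrier in electronic energy above the reactant at its lowest located minimum at ωB97M-V/def2-TZVP//B3LYP-D3(BJ)/def2-SVP in the gas phase was 5.9 kcal/mol too low.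

The kinds of energy come next. Zero-point energy enters first, and the barrier stands as a 32.7 kcal/mol barrier in electronic energy with zero-point energy above the reactant at its lowest located minimum at ωB97M-V/def2-TZVP//B3LYP-D3(BJ)/def2-SVP in the gas phase. Enthalpy brings a 32.6 kcal/mol barrier in enthalpy above the reactant at its lowest located minimum at ωB97M-V/def2-TZVP//B3LYP-D3(BJ)/def2-SVP in the gas phase. The harmonic treatment of free energy yields a 33.2 kcal/mol barrier in free energy (harmonic, 1 atm) above the reactant at its lowest located minimum at ωB97M-V/def2-TZVP//B3LYP-D3(BJ)/def2-SVP in the gas phase.

The treatment of low modes after Grimme places each vibration's entropy between that of a harmonic oscillator and that of a free rotor, the softer vibrations lying closer to the rotor, while zero-point energy and enthalpy stay harmonic. With that treatment the calculation has a 33.0 kcal/mol barrier in free energy (low modes after Grimme, 1 atm) above the reactant at its lowest located minimum at ωB97M-V/def2-TZVP//B3LYP-D3(BJ)/def2-SVP in the gas phase. The molar standard state then yields a 33.2 kcal/mol barrier in free energy (harmonic, 1 M) above the reactant at its lowest located minimum at ωB97M-V/def2-TZVP//B3LYP-D3(BJ)/def2-SVP in the gas phase, with its low-mode counterpart at a 33.0 kcal/mol barrier in free energy (low modes after Grimme, 1 M) above the reactant at its lowest located minimum at ωB97M-V/def2-TZVP//B3LYP-D3(BJ)/def2-SVP in the gas phase.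

The same geometries can also be carried to other levels. On the geometries optimised at B3LYP-D3(BJ)/def2-SVP, the saddle point's and those of the minima on both sides, the barrier in electronic energy above the reactant at its lowest located minimum in the gas phase comes to 30.6 kcal/mol at B3LYP-D3(BJ)/def2-SVP, 29.2 kcal/mol at B3LYP-D3(BJ)/def2-TZVP, 32.3 kcal/mol at PBE0-D3(BJ)/def2-SVP and 34.9 kcal/mol at ωB97M-V/def2-TZVP. Stated as a shift, in electronic energy in the gas phase, the change from B3LYP-D3(BJ)/def2-SVP to B3LYP-D3(BJ)/def2-TZVP//B3LYP-D3(BJ)/def2-SVP lowers the barrier, counted from the reactant at its lowest located minimum, by 1.4 kcal/mol. In the same terms, in electronic energy in the gas phase, the change from B3LYP-D3(BJ)/def2-SVP to PBE0-D3(BJ)/def2-SVP//B3LYP-D3(BJ)/def2-SVP raises the barrier, counted from the reactant at its lowest located minimum, by 1.7 kcal/mol.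

The step leads to the allene `C=C=C[C@@H](C=O)C(=O)CC`. The path ends with a -16.7 kcal/mol reaction energy in electronic energy between the minima at the two ends of the path at ωB97M-V/def2-TZVP//B3LYP-D3(BJ)/def2-SVP in the gas phase. The same minima carry a -17.4 kcal/mol reaction energy in electronic energy between the minima at the two ends of the path at B3LYP-D3(BJ)/def2-SVP in the gas phase. The two sides show a -16.7 kcal/mol reaction energy in electronic energy between the separate, relaxed molecules of the two sides at ωB97M-V/def2-TZVP//B3LYP-D3(BJ)/def2-SVP in the gas phase. The blind forecast of -11.0 kcal/mol for the reaction energy in electronic energy between the separate, relaxed molecules of the two sides at ωB97M-V/def2-TZVP//B3LYP-D3(BJ)/def2-SVP in the gas phase was 5.7 kcal/mol too high.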